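`FC(F)(F)[C:8]([CH:3]=[CH2:9])=[CH2:1].C[C:5]([N+](=O)[O-])=[CH2:4]`

The ring of atoms in which the bonds change has six members at the transition state: C1, C8, C3 and C9 from one molecule, C4 and C5 from the other. The shape of this transition state is exo. The molecule that supplies four of the ring atoms is the open-chain diene `FC(F)(F)[C:8]([CH:3]=[CH2:9])=[CH2:1]`. Its two methylene ends are C1 and C9, and its inner carbons are C8 and C3. C8 carries a trifluoromethyl group, and C3 carries one hydrogen. The other molecule is the alkene `C[C:5]([N+](=O)[O-])=[CH2:4]`, in which C4 is a methylene end and C5 carries a methyl group and a nitro group.

Two bonds form in this step. C9-C4 forms between the methylene end next to C3 and the methylene end of the alkene, and C1-C5 forms between the methylene end next to C8 and the alkene carbon that carries the methyl and nitro groups. Nothing in the drawn structures breaks outright. C9-C3 drops to a single bond, C8-C1 drops to a single bond, and C4-C5 drops to a single bond, while C3-C8, single in the diene, rises to a double bond.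

The product is the cyclohexene `C[C@:5]1([N+](=O)[O-])[CH2:1][C:8](C(F)(F)F)=[CH:3][CH2:9][CH2:4]1`. Its ring of six carbons runs C5, C1, C8, C3, C9, C4 and back to C5. The trifluoromethyl group stays on C8, which is now one carbon of the ring's double bond, and C3, with its one hydrogen, is the other. C1, C9 and C4 are ring methylene groups. C5 keeps its methyl and nitro groups and is drawn with a defined configuration. The single ring atom C1 separates C5 from C8. On the other side of the ring, C4 and C9 lie between C5 and C3.

This reaction's class has a card, which rests on 39 reactions of our own computing; each is, as drawn, a Diels-Alder reaction, and has a path that joins its two ends; all of them are computed here along the path that puts the dienophile's carbonyl, cyano or nitro group exo (away from the diene's inner carbons) and places the carbon that bears it 1,3 to the diene's substituted carbon on the new ring, and pair a 2-substituted open-chain diene with a 1,1-disubstituted alkene. Energies are electronic energies at ωB97M-V/def2-TZVP//B3LYP-D3(BJ)/def2-SVP in the gas phase; a barrier counts from the separated molecules. Eight of ten barriers of the card lie between 15.8 kcal/mol and 18.5 kcal/mol; the median is 17.6 kcal/mol. How far such an estimate carries, the members show: left out in turn and given the median of the others, they are missed by 1.0 kcal/mol on the mean; for 90% of them the estimate lies within two kcal/mol. The card's estimate for this reaction, made without it, comes to 17.6 kcal/mol. Its calculated barrier is 16.0 kcal/mol. Against the card's middle eight tenths this barrier lies inside the span. The estimate came out 1.6 kcal/mol too high, a miss larger than the card's mean error of 1.0 kcal/mol. At the saddle point, for C9-C4 the card's middle eight tenths run from 1.99 Å to 2.11 Å, the card's estimate is 2.05 Å, the calculated length 2.13 Å; for C1-C5 the card's middle eight tenths run from 2.45 Å to 2.64 Å, the card's estimate is 2.55 Å, the calculated length 2.43 Å. As judged by how far its bonds have changed, the saddle point is early.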